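In `[CH3:9][OH:6].CC(C)(C1OCCO1)[CH:3]=[O:8]>>[CH2:9]=[O:6].CC(C)(C1OCCO1)[CH2:3][OH:8]` two bonds have to form, H9-C3 and H6-O8, and two have to break, H9-C9 and O6-H6. The five-membered ring on the carbonyl compound carries none of these four bonds. C9-O6 rises to a double bond, and C3-O8 drops to a single bond. Hydrogen H9 passes from carbon C9 to carbon C3, and hydrogen H6 passes from oxygen O6 to oxygen O8.

The step drawn here, read from left to right, is an uncatalysed transfer of two hydrogens from an alcohol to a carbonyl group.

Where were the structures found? The saddle point and the minima on both sides were optimised at B3LYP-D3(BJ)/def2-SVP. Every other level in this text is a single point on those structures. Two questions are open: how high is the barrier at each level, and what reaction energy does each level give?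

Begin with the level of the geometry. The level is B3LYP-D3(BJ)/def2-SVP in the gas phase, the energies are given in electronic energy and a barrier is counted from the separated molecules, unless something else is named. For the saddle point, the calculation finds a barrier that comes to 19.7 kcal/mol in electronic energy above the separated molecules at B3LYP-D3(BJ)/def2-SVP in the gas phase. Between the two sides it gives a reaction energy of 0.8 kcal/mol in electronic energy between the separate, relaxed molecules of the two sides at B3LYP-D3(BJ)/def2-SVP in the gas phase.

What does B3LYP-D3(BJ)/def2-TZVP give on those structures? On those geometries the calculation yields a barrier that comes to 25.5 kcal/mol in electronic energy above the separated molecules at B3LYP-D3(BJ)/def2-TZVP//B3LYP-D3(BJ)/def2-SVP in the gas phase. For the two sides it yields a reaction energy of 2.9 kcal/mol in electronic energy between the separate, relaxed molecules of the two sides at B3LYP-D3(BJ)/def2-TZVP//B3LYP-D3(BJ)/def2-SVP in the gas phase. How does that barrier stand against the one from the geometry's own level? From B3LYP-D3(BJ)/def2-SVP to B3LYP-D3(BJ)/def2-TZVP//B3LYP-D3(BJ)/def2-SVP the barrier, counted from the separated molecules, rises by 5.8 kcal/mol; both barriers are in electronic energy in the gas phase.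

The next name on the list is M06-2X, with two basis sets. What does M06-2X/6-31G(d) give? On the same geometries there comes out a barrier that comes to 26.3 kcal/mol in electronic energy above the separated molecules at M06-2X/6-31G(d)//B3LYP-D3(BJ)/def2-SVP in the gas phase. The two sides are separated by a reaction energy of 1.4 kcal/mol in electronic energy between the separate, relaxed molecules of the two sides at M06-2X/6-31G(d)//B3LYP-D3(BJ)/def2-SVP in the gas phase. Set against the starting level, from B3LYP-D3(BJ)/def2-SVP to M06-2X/6-31G(d)//B3LYP-D3(BJ)/def2-SVP the barrier, counted from the separated molecules, rises by 6.6 kcal/mol; both barriers are in electronic energy in the gas phase.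

And M06-2X/6-311+G(d,p)? Here the saddle point stands at a barrier that comes to 27.7 kcal/mol in electronic energy above the separated molecules at M06-2X/6-311+G(d,p)//B3LYP-D3(BJ)/def2-SVP in the gas phase. The two sides are separated by a reaction energy of 1.9 kcal/mol in electronic energy between the separate, relaxed molecules of the two sides at M06-2X/6-311+G(d,p)//B3LYP-D3(BJ)/def2-SVP in the gas phase. Against the starting level, from B3LYP-D3(BJ)/def2-SVP to M06-2X/6-311+G(d,p)//B3LYP-D3(BJ)/def2-SVP the barrier, counted from the separated molecules, rises by 8.0 kcal/mol; both barriers are in electronic energy in the gas phase.

One name remains: what does ωB97X-D/6-311+G(d,p) give? On the same geometries the result is a barrier that comes to 28.2 kcal/mol in electronic energy above the separated molecules at ωB97X-D/6-311+G(d,p)//B3LYP-D3(BJ)/def2-SVP in the gas phase. For the two sides the calculation has a reaction energy of 2.0 kcal/mol in electronic energy between the separate, relaxed molecules of the two sides at ωB97X-D/6-311+G(d,p)//B3LYP-D3(BJ)/def2-SVP in the gas phase. Set once more against the starting level, from B3LYP-D3(BJ)/def2-SVP to ωB97X-D/6-311+G(d,p)//B3LYP-D3(BJ)/def2-SVP the barrier, counted from the separated molecules, rises by 8.5 kcal/mol; both barriers are in electronic energy in the gas phase.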